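I start with the drawing and read it atom by atom. `COC(OC)[C:5]1=[C:2](C)[O:8][C:9](=[O:10])[C:6]1=[O:1]>>COC(OC)[C:5]([C:2](C)=[O:8])=[C:6]=[O:1].[C-:9]#[O+:10]` The reactant is a five-membered ring holding one oxygen atom. C9 sits in that ring between O8 and C6, and it carries O10 as a carbonyl oxygen. Its neighbour C6 carries O1, a second carbonyl oxygen. O8 is also bonded to C2, which bears a methyl group. C5 links C2 to C6 and bears the dimethoxymethyl group.

The step drawn here, read from left to right, is a loss of carbon monoxide from a furan-2,3-dione to an alpha-oxoketene.

Two bonds break: O8-C9 and C9-C6. C9 departs with O10 and nothing else. The remaining atoms have to rebond. O8-C2 rises to a double bond. C6-C5 rises to a double bond. C5-C2 drops to a single bond. In the departing carbon monoxide, C9-O10 rises to a triple bond. The methyl group stays on C2, and the dimethoxymethyl group stays on C5.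

That settles the bonds, and I move on to the energy. How high is the saddle point of this step? Which number do I mean when I say "the barrier"? What happens to that number when I change the kind of energy?

I fix my terms: the level is ωB97M-V/def2-TZVP//B3LYP-D3(BJ)/def2-SVP in the gas phase and the energies are given in electronic energy, unless something else is named; a barrier is counted from the reactant at its lowest located minimum.

I begin with the bare number: the calculation finds a barrier of 29.6 kcal/mol in electronic energy above the reactant at its lowest located minimum at ωB97M-V/def2-TZVP//B3LYP-D3(BJ)/def2-SVP in the gas phase.

Now I walk through the kinds of energy, one term at a time. Zero-point energy is the vibrational energy that a molecule keeps even in its vibrational ground state. Going from electronic energy to electronic energy with zero-point energy at B3LYP-D3(BJ)/def2-SVP in the gas phase lowers the barrier, counted from the reactant at its lowest located minimum, by 2.7 kcal/mol. With that term included, I note a barrier of 26.9 kcal/mol in electronic energy with zero-point energy above the reactant at its lowest located minimum at ωB97M-V/def2-TZVP//B3LYP-D3(BJ)/def2-SVP in the gas phase.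

I take the next term. Going from electronic energy to enthalpy at B3LYP-D3(BJ)/def2-SVP in the gas phase lowers the barrier, counted from the reactant at its lowest located minimum, by 2.1 kcal/mol. I write down a barrier of 27.5 kcal/mol in enthalpy above the reactant at its lowest located minimum at ωB97M-V/def2-TZVP//B3LYP-D3(BJ)/def2-SVP in the gas phase.

I take one more term. Going from electronic energy to free energy (harmonic, 1 atm) at B3LYP-D3(BJ)/def2-SVP in the gas phase lowers the barrier, counted from the reactant at its lowest located minimum, by 3.1 kcal/mol. On that footing the step has a barrier of 26.5 kcal/mol in free energy (harmonic, 1 atm) above the reactant at its lowest located minimum at ωB97M-V/def2-TZVP//B3LYP-D3(BJ)/def2-SVP in the gas phase.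

Now I change the treatment of the low modes and keep everything else. The saddle point then shows a barrier of 26.5 kcal/mol in free energy (low modes after Grimme, 1 atm) above the reactant at its lowest located minimum at ωB97M-V/def2-TZVP//B3LYP-D3(BJ)/def2-SVP in the gas phase.

The standard state is the remaining choice. I switch it for the harmonic treatment and get a barrier of 26.5 kcal/mol in free energy (harmonic, 1 M) above the reactant at its lowest located minimum at ωB97M-V/def2-TZVP//B3LYP-D3(BJ)/def2-SVP in the gas phase. I switch it for the Grimme treatment as well and get a barrier of 26.5 kcal/mol in free energy (low modes after Grimme, 1 M) above the reactant at its lowest located minimum at ωB97M-V/def2-TZVP//B3LYP-D3(BJ)/def2-SVP in the gas phase.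

That leaves the end of the path, where the two products stand apart.

The step has a 14.2 kcal/mol reaction energy in electronic energy between the minima at the two ends of the path at ωB97M-V/def2-TZVP//B3LYP-D3(BJ)/def2-SVP in the gas phase.

The path also has a 20.2 kcal/mol reaction energy in electronic energy between the minima at the two ends of the path at B3LYP-D3(BJ)/def2-SVP in the gas phase.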